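A: The forecaster could see the structures and the bonds that change, and it could see no number of the calculation. The drawn reaction is `n1c(c2ncn(Cc3ccccc3)c2nc1[C:3](=[CH2:5])OCC)Cl.C[N:4]([CH2:6])C>>c1nc2c(nc(nc2Cl)[C:3](OCC)[CH2:5][CH2:6][N:4](C)C)n1Cc1ccccc1`.

B: What kind of step is that?

A: As drawn, the step is an attack of a carbon radical at the methylene carbon of a vinyl arene.

B: What can anyone read off the drawing?

A: C3 bears the ethoxy group and the purine ring, and the purine also carries a chlorine and a benzyl group. C6 is bonded to N4, which carries two methyl groups. C5-C6 is the one new bond as drawn, and C5-C3 becomes single. The product has its radical centre on C3.

B: How did the forecaster judge the two partners?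

A: The forecaster reasoned that the nitrogen lone pair would enrich C6 and make the radical nucleophilic. The forecaster argued that the ethoxy oxygen alone would make the alkene a poor partner for such a radical, but that the chloropurine would strongly withdraw density. The forecaster expected the ring and the oxygen to stabilize the new radical at C3 well.

B: And the transition state it pictured?

A: The forecaster expected an early transition state with a C5-C6 distance that stays long. Polar charge transfer from the radical to the purine should lower the barrier further. The electronic barrier was expected to be small.

B: The count is in free energy. What did it add for that?

A: Tightening of the soft modes at the saddle point should add a little free energy. Contact of the partners with the ring could raise the apparent barrier slightly.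

B: Then on to the calculation. What are the terms?

A: For the energies that come next, the scale is gas-phase free energy (Grimme's treatment of low modes, 1 atm and 298 K), from the complex of both partners. The coordinates and energies were produced by a neural network potential, OrbMol v2.

B: How large is the barrier?

A: The calculation arrives at an 8.2 kcal/mol barrier. The blind guess of 6.0 kcal/mol for the barrier ended up 2.2 kcal/mol too low. The barrier counts from a single conformer and arrangement of the partners, and a lower one is not ruled out.

B: And the overall energy of the step?

A: The step comes with a reaction energy of -18.8 kcal/mol between the path's two minima.

B: Now the geometry. What about the two alkene carbons?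

A: They show C5-C3 of length 1.33 Å at the reactant end, C5-C3 measuring 1.36 Å in the transition structure and C5-C3 measuring 1.49 Å at the end of the path.

B: On the radical side?

A: The bond to nitrogen shows an N4-C6 separation of 1.37 Å at the reactant end, N4-C6 measuring 1.37 Å at the transition state and N4-C6 measuring 1.44 Å at the path's end.

B: And the new bond itself?

A: The optimised structures give a C5-C6 separation of 1.55 Å in the path's last minimum, next to C5-C6 measuring 2.37 Å at the transition state. The forecast of 2.38 Å for C5-C6 proved 0.01 Å too long. The potential was trained to match ωB97M-V in def2-TZVPD.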